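Note to self, peracid step on a sulfur centre.

Start with what sits around the reacting atoms. In `COC[S@:3](C)=O`, S3 carries a methyl group, a methoxymethyl group and one oxygen. In `C1CC1[C:2](=[O:8])[O:5][OH:1]`, C2 bears a cyclopropyl group, a double bond to O8 and a single bond to O5; O5 is joined to O1, and O1 carries H1. The whole step as drawn is `COC[S@:3](C)=O.C1CC1[C:2](=[O:8])[O:5][OH:1]>>COC[S@:3](C)(=O)=[O:1].C1CC1[C:2]([OH:8])=[O:5]`.

Reading the two sides against each other: S3-O1 forms, O1-O5 breaks, O1-H1 breaks and H1-O8 forms. Around C2, O5-C2 rises to a double bond and C2-O8 drops to a single bond. S3 ends up with two oxygens in `COCS(C)(=O)=O`, and the other partner leaves as the carboxylic acid `O=C(O)C1CC1`.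

The step drawn here, read from left to right, is an oxidation of a sulfoxide to a sulfone by a peracid. The barrier is computed for the neutral sulfoxide and the neutral peracid in the gas phase, so it gives no rate, and this step alone does not show how a sulfoxide compares with its sulfide.

Now the levels. The saddle point and the minima on both sides were optimised at B3LYP-D3(BJ)/def2-SVP in gas phase. M06-2X/def2-TZVP and PBE0-D3(BJ)/def2-SVP are single points on those structures.

What do I want to pin down for this one saddle point? By how much does each of the other two levels differ from the level of the geometry? How high is the barrier at each of the three? And what does the energy between the two sides come to at each? One convention goes down before any energy: unless something else is named, an energy here is an electronic energy at B3LYP-D3(BJ)/def2-SVP in the gas phase and a barrier is counted from the separated molecules.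

Shifts come before heights. Take the level that differs in both functional and basis set: set against B3LYP-D3(BJ)/def2-SVP, M06-2X/def2-TZVP//B3LYP-D3(BJ)/def2-SVP raises the barrier, counted from the separated molecules, by 16.8 kcal/mol; both barriers are in electronic energy in the gas phase. Then the level that keeps the basis set of the geometry and swaps the functional: set against B3LYP-D3(BJ)/def2-SVP, PBE0-D3(BJ)/def2-SVP//B3LYP-D3(BJ)/def2-SVP raises the barrier, counted from the separated molecules, by 3.9 kcal/mol; both barriers are in electronic energy in the gas phase.

Now the heights themselves, starting from the level of the geometry. Level after level on the same structures (the saddle point and the minima on both sides, from B3LYP-D3(BJ)/def2-SVP), the barrier in electronic energy above the separated molecules in the gas phase reads 3.7 kcal/mol at B3LYP-D3(BJ)/def2-SVP, 20.5 kcal/mol at M06-2X/def2-TZVP and 7.6 kcal/mol at PBE0-D3(BJ)/def2-SVP.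

The other end of the path gets its own note, in the same order of levels. The calculation closes the step with a reaction energy that comes to -54.7 kcal/mol in electronic energy between the separate, relaxed molecules of the two sides at B3LYP-D3(BJ)/def2-SVP in the gas phase. Next stands a reaction energy that comes to -70.9 kcal/mol in electronic energy between the separate, relaxed molecules of the two sides at M06-2X/def2-TZVP//B3LYP-D3(BJ)/def2-SVP in the gas phase. Last comes a reaction energy that comes to -58.6 kcal/mol in electronic energy between the separate, relaxed molecules of the two sides at PBE0-D3(BJ)/def2-SVP//B3LYP-D3(BJ)/def2-SVP in the gas phase. Outside that comparison, ωB97M-V/def2-TZVP, which benchmarks usually find more accurate, gives this step a barrier of 17.2 kcal/mol on the same geometries.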